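`CC(C)C/[CH:2]=[CH:6]/[CH2:1][B:5](C)C`

Note to self: start with what sits where. C2 carries an isobutyl group and one hydrogen, C6 carries one hydrogen, and C1 is a methylene carrying B5, the boron of a dimethylboryl group: `CC(C)C/[CH:2]=[CH:6]/[CH2:1][B:5](C)C>>CC(C)C[C@@H:2]([B:5](C)C)[CH:6]=[CH2:1]`. The step drawn here, read from left to right, is a 1,3-borotropic shift of an allylboron compound.

Reactant, read slowly. The reacting carbons run C2, C6, C1 along the chain, and C6-C2 is the double bond, drawn trans. C1-C6 is a single bond here. B5 has three carbons on it and nothing else: C1 and two methyl groups. Going out from C2, the isobutyl group starts with a methylene, then comes a branching carbon with two methyl groups of its own. Neither structure holds a ring or a formal charge, and each side counts nine carbons and one boron, so the step turns one molecule into an isomer of itself.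

What changes: B5-C2 forms and B5-C1 breaks, so the boron passes from one end of the three-carbon unit to the other. C1-C6 rises to a double bond and C6-C2 drops to a single bond. The two methyl groups stay on B5, the isobutyl group stays on C2, and each hydrogen stays on its carbon.

The product has a terminal double bond, with C1 as a methylene end. C2 now bears B5, the isobutyl group, C6 and its hydrogen; these are four different groups, so C2 is a stereocentre, drawn as one enantiomer.

On geometries from B3LYP-D3(BJ)/def2-SVP throughout: electronic energies in the gas phase, with barriers from the reactant at its lowest located minimum. 15.2 kcal/mol at B3LYP-D3(BJ)/def2-SVP, 12.9 kcal/mol at ωB97M-V/def2-TZVP: this step's barrier moves by -2.3 kcal/mol between the two. In its class, 87 steps computed alike, the same change comes to -1.5 kcal/mol in the median and to between -2.9 kcal/mol and -0.6 kcal/mol in eight of ten: this step lies inside that span. The barrier at B3LYP-D3(BJ)/def2-SVP with the class's median added came within 1.4 kcal/mol of the barrier at ωB97M-V/def2-TZVP in eight of ten or more of these steps: allow for as much on a next step of the class. For this step the sum is 13.7 kcal/mol and the barrier at ωB97M-V/def2-TZVP 12.9 kcal/mol: 0.8 kcal/mol apart, within the allowance; without the median added the miss is 2.3 kcal/mol; this step is itself among the 87 steps counted.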